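The question is what the calculated barrier of the step `[H]/N=[C:9](\C)[C:5](=C)[CH:6]=[O:4]>>[H]/N=[C:9](\C)[O:4][CH:6]=[C:5]=C` comes to, where the step stands in its class, and what is to be allowed for on a next step of that class. C5 carries a methylene end through a double bond and has two neighbours among the reacting atoms, C6 and C9. C6 is an aldehyde carbon, bearing one hydrogen and a double bond to O4. C9 is an imine carbon, bearing a methyl group and a double bond to a nitrogen that holds one hydrogen. Reactant and product contain the same atoms, so the step is an isomerisation. Steps of two public data sets, computed anew, with the same pattern of forming, breaking and order-changing bonds between the same elements make up its class. Four atoms take part, and in the reactant they lie in an open chain: C9, C5, C6, O4. The two ends of that chain, C9 and O4, are not bonded to each other as drawn. C9-O4 forms, a new bond between the imine carbon and the aldehyde oxygen. C9-C5 breaks in the same step, and it is the one carbon-carbon bond that is lost. C5-C6 rises to a double bond, and C6-O4 drops to a single bond. The methyl group, the imine nitrogen with its hydrogen and the methylene end are attached as before. At the saddle point the reacting atoms form a ring of four atoms. The product is an open chain again: O4 now links C9 and C6, and C5 stands between two double bonds, one to C6 and one to the methylene end, as the centre of an allene unit. On geometries from B3LYP-D3(BJ)/def2-SVP throughout: electronic energies in the gas phase, with barriers from the minimum at the reactant end of the path. 80.4 kcal/mol at M06-2X/def2-TZVP, 79.5 kcal/mol at ωB97M-V/def2-TZVP: this step's barrier moves by -0.9 kcal/mol between the two. Its class, 241 steps computed alike, has a median of -0.4 kcal/mol for that change, with eight of ten from -1.3 kcal/mol to +0.7 kcal/mol: this step lies inside that span. Between M06-2X/def2-TZVP and ωB97M-V/def2-TZVP the class's median move is small, -0.4 kcal/mol: on a next step of this class computed alike it is the allowance that counts: 1.1 kcal/mol around the barrier at M06-2X/def2-TZVP with the median added, as in eight of ten or more of these steps. For this step too the sum came within the allowance: 80.0 kcal/mol, 0.5 kcal/mol from its barrier at ωB97M-V/def2-TZVP; taken as it is, the barrier at M06-2X/def2-TZVP misses that at ωB97M-V/def2-TZVP by 0.9 kcal/mol; this step is one of the 241 steps counted.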